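`O=C1OC[C@]2(C=C)[C@@H]([C@@H](O)[C@@H]([C@H](C2)OC(=O)C(CO)=C)[C:2](=[CH2:1])C(=O)OC)C1=C.F[C:4](F)F`

How far apart do C1 and C4 stand at the transition state of this step? We write the reaction on the board, with labels on the reacting atoms: `O=C1OC[C@]2(C=C)[C@@H]([C@@H](O)[C@@H]([C@H](C2)OC(=O)C(CO)=C)[C:2](=[CH2:1])C(=O)OC)C1=C.F[C:4](F)F>>F[C:4]([CH2:1][C:2](C(OC)=O)[C@@H]1[C@@H](OC(C(CO)=C)=O)C[C@]2(C=C)COC(=O)C(=C)[C@@H]2[C@H]1O)(F)F`. The step is an attack of a carbon radical at the methylene carbon of an alkene that bears a carbonyl group.

Let us read the drawing slowly. One bond forms, C1-C4, between the methylene carbon C1 of the substrate and the carbon C4 of the trifluoromethyl radical. As drawn, no bond breaks. C2-C1 is double in the substrate and single in the product: it drops to a single bond. C1 carries two hydrogens and is bonded to C2. C2 carries the methyl ester group and a ring carbon. C4 carries three fluorine atoms. The substrate has other carbon-carbon double bonds, but the drawing has the radical add to C1 alone. The product carries its radical centre on C2, bonded to the ester carbon.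

So we have some questions on the board. How long is C1-C4 in the transition structure, measured against the finished bond? How long is C2-C1 there, measured against the two drawn structures? And what is the barrier?

Now the two carbons of our question: the optimised structures have C1-C4 at 2.54 Å at the transition state, next to C1-C4 measuring 1.51 Å in the path's last minimum. For the alkene bond we put C2-C1 measuring 1.33 Å at the path's reactant end next to C2-C1 measuring 1.34 Å in the transition structure and C2-C1 measuring 1.49 Å in the path's last minimum.

That leaves the energies. Both energies and geometries come from OrbMol v2, a neural network potential. For what comes next, barriers count from the two partners' complex, in gas-phase electronic energy. The computation returns a barrier of 3.2 kcal/mol. For the step as a whole we have a reaction energy that comes to -41.8 kcal/mol between the two end minima. The start is one located arrangement of the partners, in one conformer, which need not be the lowest. The potential approximates ωB97M-V in def2-TZVPD.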